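`C/[N+:7]([CH2-:8])=[CH:6]/[C:3](C)=O.C[CH:1]=[CH2:5]`

One group differs, and I start there. In the methyl member C1 carries a methyl group; in the nitro member C1 carries a nitro group. Everything else stays. I write the two reactions down: `C/[N+:7]([CH2-:8])=[CH:6]/[C:3](C)=O.C[CH:1]=[CH2:5]>>C[N:7]1[CH2:8][C@@H:1](C)[CH2:5][C@H:6]1[C:3](C)=O` for the methyl member and `C/[N+:7]([CH2-:8])=[CH:6]/[C:3](C)=O.O=[N+]([O-])[CH:1]=[CH2:5]>>C[N:7]1[CH2:8][C@H:1]([N+](=O)[O-])[CH2:5][C@@H:6]1[C:3](C)=O` for the nitro member. I read the bonds off the drawings. C6-C5 forms and C8-C1 forms, in the same step. So the group sits directly on C1, an atom that gains a bond, and next to C5, the other alkene carbon, which gains one too.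

Three questions, then. How high is each barrier? Which new bond feels the change, and does the other one feel it too? Where does each step end?

Energies come next, and energies are given in electronic energy at ωB97M-V/def2-TZVP//B3LYP-D3(BJ)/def2-SVP in the gas phase and a barrier is counted from the separated molecules, unless something else is named. Each member's transition state is the exo one; the endo paths are not compared here. I take the barrier now. In the calculation, going from the methyl member to the nitro member lowers the barrier in electronic energy above the separated molecules at ωB97M-V/def2-TZVP//B3LYP-D3(BJ)/def2-SVP in the gas phase by 6.4 kcal/mol, from 5.9 kcal/mol to -0.5 kcal/mol.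

Now I look at each transition state. The group stands on C1. The bond to ask about now is C8-C1. C8-C1 at the transition state of the nitro member, 2.46 Å, is longer than that bond at the transition state of the methyl member, 2.22 Å. Bond orders come in here, and the bond orders are of Wiberg's kind, in the IAO basis, at B3LYP-D3(BJ)/def2-SVP. How far has C8-C1 come in each member? The share of its change in bond order that C8-C1 has made at the transition state of the methyl member, 36%, is larger than that at the transition state of the nitro member, 22%.

Then C6-C5, the bond at C5, the atom next to the group. C6-C5 at the transition state of the nitro member, 2.35 Å, is shorter than that bond at the transition state of the methyl member, 2.49 Å. And its share of the change? The share of its change in bond order that C6-C5 has made at the transition state of the methyl member, 25%, and that at the transition state of the nitro member, 29%, are about the same.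

I set the two bonds side by side inside each member. For the methyl member, C8-C1 at the transition state of the methyl member, 2.22 Å, is shorter than C6-C5, 2.49 Å. For the nitro member, C6-C5 at the transition state of the nitro member, 2.35 Å, is shorter than C8-C1, 2.46 Å. I place both saddle points on their paths: the transition state is early in both members.

Now the products, `CC(=O)[C@@H]1C[C@H](C)CN1C` and `CC(=O)[C@H]1C[C@@H]([N+](=O)[O-])CN1C`. The reaction energy in electronic energy between the separate, relaxed molecules of the two sides at ωB97M-V/def2-TZVP//B3LYP-D3(BJ)/def2-SVP in the gas phase for the nitro member, -60.9 kcal/mol, is lower than that for the methyl member, -56.9 kcal/mol.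

I put a second pair of barriers beside the first. In the calculation, the barrier in electronic energy above the separated molecules at B3LYP-D3(BJ)/def2-SVP in the gas phase for the nitro member, -4.7 kcal/mol, is lower than that for the methyl member, 2.0 kcal/mol.

And the C6-C5 distance at the transition state, does it go along with the barrier?

In this pair the lower barrier in electronic energy above the separated molecules at ωB97M-V/def2-TZVP//B3LYP-D3(BJ)/def2-SVP in the gas phase goes with the shorter C6-C5 distance at the transition state.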